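`O=[N+]([O-])c1ccc([C:6]2=[C:7](F)[C:1](=[O:3])[C:2](=[O:9])[O:8]2)cc1`

Our two bonds are O8-C2 and C2-C1, and here they stand in the step on the board: `O=[N+]([O-])c1ccc([C:6]2=[C:7](F)[C:1](=[O:3])[C:2](=[O:9])[O:8]2)cc1>>[O+:9]#[C-:2].O=[N+]([O-])c1ccc([C:6](=[O:8])[C:7](F)=[C:1]=[O:3])cc1`.

As drawn, from left to right, this step is a loss of carbon monoxide from a furan-2,3-dione to an alpha-oxoketene.

Let us read the left side slowly. We have a five-membered ring, with O8, C2, C1, C7 and C6 in turn. C6 carries the nitrophenyl group, C7 carries the fluorine, and C1 and C2 carry the carbonyl oxygens O3 and O9. Both of our bonds sit at C2, and both break. C2 leaves the ring with O9 as carbon monoxide, and C2-O9 is drawn double on the left and triple on the right. What stays behind is an open chain: O8-C6 rises to a double bond, C7-C6 drops to a single bond, and C1-C7 rises to a double bond.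

How high is the saddle point between these two sides? What do other levels give on the same structures? And how far does each of them stand from the level of the optimisation? The saddle point and the minima on both sides are optimised at B3LYP-D3(BJ)/def2-SVP, and every other level enters as a single point on those geometries. Unless something else is named, an energy here is an electronic energy at B3LYP-D3(BJ)/def2-SVP in the gas phase and a barrier is counted from the reactant at its lowest located minimum.

Now the height of the saddle point. The optimisation level itself gives a barrier of 34.9 kcal/mol at B3LYP-D3(BJ)/def2-SVP in the gas phase, in electronic energy, above the reactant at its lowest located minimum. We hold the structures still and take the single points in turn, one functional and one basis set at a time. The first of them puts on the board a barrier of 32.2 kcal/mol at M06-2X/6-311+G(d,p)//B3LYP-D3(BJ)/def2-SVP in the gas phase, in electronic energy, above the reactant at its lowest located minimum. Keeping the functional and swapping the basis set, the calculation arrives at a barrier of 34.0 kcal/mol at M06-2X/def2-TZVP//B3LYP-D3(BJ)/def2-SVP in the gas phase, in electronic energy, above the reactant at its lowest located minimum. Back on the basis set of the first single point, with a new functional, we write down a barrier of 33.8 kcal/mol at ωB97X-D/6-311+G(d,p)//B3LYP-D3(BJ)/def2-SVP in the gas phase, in electronic energy, above the reactant at its lowest located minimum. The last single point pairs a further functional with the basis set of the optimisation, and there we find a barrier of 42.6 kcal/mol at PBE0-D3(BJ)/def2-SVP//B3LYP-D3(BJ)/def2-SVP in the gas phase, in electronic energy, above the reactant at its lowest located minimum.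

Then the two ends of the step, with carbon monoxide and the chain on one side and the ring on the other. What does each level say of the energy between them? We keep the same order of levels. The optimisation level carries a reaction energy of 30.5 kcal/mol at B3LYP-D3(BJ)/def2-SVP in the gas phase, in electronic energy, between the separate, relaxed molecules of the two sides. The first single point has a reaction energy of 22.5 kcal/mol at M06-2X/6-311+G(d,p)//B3LYP-D3(BJ)/def2-SVP in the gas phase, in electronic energy, between the separate, relaxed molecules of the two sides, and its partner with the swapped basis set has a reaction energy of 24.0 kcal/mol at M06-2X/def2-TZVP//B3LYP-D3(BJ)/def2-SVP in the gas phase, in electronic energy, between the separate, relaxed molecules of the two sides. The new functional comes to a reaction energy of 24.1 kcal/mol at ωB97X-D/6-311+G(d,p)//B3LYP-D3(BJ)/def2-SVP in the gas phase, in electronic energy, between the separate, relaxed molecules of the two sides. The last single point comes to a reaction energy of 38.8 kcal/mol at PBE0-D3(BJ)/def2-SVP//B3LYP-D3(BJ)/def2-SVP in the gas phase, in electronic energy, between the separate, relaxed molecules of the two sides.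

Now we set each single point beside the level of the optimisation, barrier by barrier, in that same order. For the first single point, going from B3LYP-D3(BJ)/def2-SVP to M06-2X/6-311+G(d,p)//B3LYP-D3(BJ)/def2-SVP, in electronic energy in the gas phase, lowers the barrier, counted from the reactant at its lowest located minimum, by 2.7 kcal/mol. With the basis set swapped, going from B3LYP-D3(BJ)/def2-SVP to M06-2X/def2-TZVP//B3LYP-D3(BJ)/def2-SVP, in electronic energy in the gas phase, moves the barrier, counted from the reactant at its lowest located minimum, by 0.9 kcal/mol: the two values count as about the same. For the new functional, going from B3LYP-D3(BJ)/def2-SVP to ωB97X-D/6-311+G(d,p)//B3LYP-D3(BJ)/def2-SVP, in electronic energy in the gas phase, lowers the barrier, counted from the reactant at its lowest located minimum, by 1.1 kcal/mol. And for the last single point, going from B3LYP-D3(BJ)/def2-SVP to PBE0-D3(BJ)/def2-SVP//B3LYP-D3(BJ)/def2-SVP, in electronic energy in the gas phase, raises the barrier, counted from the reactant at its lowest located minimum, by 7.7 kcal/mol.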